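`C[C@@H:7]1[CH2:2][C:8]([N+](=O)[O-])=[N:3]1`

We start with the bonds. C2-C7 breaks. C2-C8 rises to a double bond, N3-C7 rises to a double bond, and C8-N3 drops to a single bond. Let us put the molecule on the board: `C[C@@H:7]1[CH2:2][C:8]([N+](=O)[O-])=[N:3]1`. The drawn ring has four members and carries a methyl group and a nitro group. Reading the labels, the methyl group stands on C7, the nitro group stands on C8, and C2 is the methylene of the ring, with N3 between C7 and C8. Opening the ring at C2-C7 leaves a chain running C2, C8, N3, C7, with the nitro group still on C8 and the methyl group still on C7.

Now the fork. The list of changing bonds is the same on both paths. What differs is the product: the new double bond between N3 and C7 can come out in two forms, and each path goes by the name of its form. The E-imine path is `C[C@@H:7]1[CH2:2][C:8]([N+](=O)[O-])=[N:3]1>>C/[CH:7]=[N:3]/[C:8]([N+](=O)[O-])=[CH2:2]`. The Z-imine path is `C[C@@H:7]1[CH2:2][C:8]([N+](=O)[O-])=[N:3]1>>C/[CH:7]=[N:3]\[C:8]([N+](=O)[O-])=[CH2:2]`.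

We need a word on our vocabulary for bonds: the bond orders are of Wiberg's kind, in the IAO basis, at B3LYP-D3(BJ)/def2-SVP.

The board now holds three open questions. How long is C2-C7 at each transition state? How high does each barrier stand above the shared reactant? And where does each transition state stand between reactant and product?

We take the E-imine path and stretch the ring bond until we reach the saddle point. There the optimised structure has C2-C7 at 2.12 Å at the E-imine transition state. Now we go back to the reactant and set off toward the other imine form, with the same ring bond stretching. The saddle point of this path, in the calculation, has C2-C7 at 2.17 Å at the Z-imine transition state.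

Now we need heights, and with them a convention. Energies are given in electronic energy at ωB97M-V/def2-TZVP//B3LYP-D3(BJ)/def2-SVP in the gas phase, unless something else is named, and a barrier is counted from the reactant at its lowest located minimum. With both saddle points on the board, going from the E-imine path to the Z-imine path raises the barrier in electronic energy above the reactant at its lowest located minimum at ωB97M-V/def2-TZVP//B3LYP-D3(BJ)/def2-SVP in the gas phase by 7.2 kcal/mol, from 33.4 kcal/mol to 40.6 kcal/mol. The E-imine path is favoured over the Z-imine path, of the paths computed.

Where do the two open products sit relative to the reactant? The reaction energy in electronic energy between the separate, relaxed molecules of the two sides at ωB97M-V/def2-TZVP//B3LYP-D3(BJ)/def2-SVP in the gas phase on the E-imine path, -4.6 kcal/mol, and that on the Z-imine path, -4.0 kcal/mol, are about the same.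

We turn to the saddle points themselves, one question at a time. Take the breaking bond: how do the two lengths stand side by side? In the computed structures, C2-C7 at the Z-imine transition state, 2.17 Å, is longer than that bond at the E-imine transition state, 2.12 Å. Next, where along the way does each saddle point stand? The transition state is central in both paths.

One last line for the board takes the same two barriers again: the barrier in electronic energy above the reactant at its lowest located minimum at B3LYP-D3(BJ)/def2-SVP in the gas phase on the Z-imine path, 36.9 kcal/mol, is higher than that on the E-imine path, 30.4 kcal/mol.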